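The first thought on seeing `FC(F)(F)[C:7]([CH:6]=[C:8]=[O:9])=[O:2].[CH:3]#[CH:10]>>FC(F)(F)[c:7]1[cH:6][c:8](=[O:9])[cH:10][cH:3][o:2]1` went to the four atoms O2, C7, C6 and C8, a chain whose ends the two carbons of the other molecule can bridge. As drawn, from left to right, this step is a [4+2] cycloaddition of an alpha-oxoketene with an alkyne to a 4H-pyran-4-one. Partner A is `[O:9]=[C:8]=[CH:6][C:7](=[O:2])C(F)(F)F`, which bears O2, C6, C7, C8 and O9, and partner B is `[CH:3]#[CH:10]`, which bears C3 and C10. Two bonds must form, O2-C3 and C8-C10. The product as drawn carries a six-membered ring with an exocyclic carbonyl.

The forecaster reasoned that the ketene unit and the trifluoromethyl group on C7 would make partner A strongly electron-poor. It thought that an electron-rich partner would be ideal. It judged that partner B would offer no such pairing, and that the barrier should be neither small nor trivial on that account. The forecaster thought that C8 would be the most electrophilic site, and that C8-C10 should therefore be the shorter of the two forming bonds at the saddle point. It reasoned that O2 would be a weaker nucleophile toward C3, and that O2-C3 should stay long. The forecaster concluded that the transition state should lie central on the path. That placing was expected because one bond would be well on its way while the other would have scarcely begun, and because the ring would not yet have its full stabilization.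

The calculation opens with the shape of the path. The path runs in one stage, and the saddle point has a single imaginary frequency of 461i cm-1.

Energies are the next matter. Energies are given in electronic energy at ωB97M-V/def2-TZVP//B3LYP-D3(BJ)/def2-SVP in the gas phase, unless something else is named, and a barrier is counted from the complex of the two partners. Between the two ends, the calculation places a -54.9 kcal/mol reaction energy in electronic energy between the minima at the two ends of the path at ωB97M-V/def2-TZVP//B3LYP-D3(BJ)/def2-SVP in the gas phase. The climb to the saddle point is a barrier in electronic energy above the complex of the two partners at ωB97M-V/def2-TZVP//B3LYP-D3(BJ)/def2-SVP in the gas phase that comes to 23.8 kcal/mol. The blind forecast of 23.0 kcal/mol for the barrier in electronic energy above the complex of the two partners at ωB97M-V/def2-TZVP//B3LYP-D3(BJ)/def2-SVP in the gas phase came out 0.8 kcal/mol too low, which counts as a hit.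

Geometry comes next, and with it the electronic description. Charges are IAO charges and bond orders are Wiberg bond orders in the IAO basis, at B3LYP-D3(BJ)/def2-SVP. The product end supplies the reference, with C8-C10 measuring 1.47 Å at the product end of the path and O2-C3 measuring 1.35 Å. The optimised saddle structure has C8-C10 measuring 2.07 Å at the transition state. The forecast of 2.10 Å for C8-C10 came out 0.03 Å too long, which counts as a hit. For the carbon-oxygen bond, the same structure shows O2-C3 measuring 2.20 Å. The forecast of 2.50 Å for O2-C3 came out 0.30 Å too long.

The frontier orbitals give a further view of the two partners. Partner A has the HOMO of partner A at -7.9 eV at B3LYP-D3(BJ)/def2-SVP and the LUMO of partner A at -2.3 eV at B3LYP-D3(BJ)/def2-SVP. Partner B has the HOMO of partner B at -8.0 eV at B3LYP-D3(BJ)/def2-SVP and the LUMO of partner B at 1.0 eV at B3LYP-D3(BJ)/def2-SVP. The gap from the HOMO of partner A to the LUMO of partner B at B3LYP-D3(BJ)/def2-SVP, 8.9 eV, is larger than the gap from the HOMO of partner B to the LUMO of partner A at B3LYP-D3(BJ)/def2-SVP, 5.7 eV. Between the partners, partner B has given up 0.15 e of charge at the transition state, and partner A has taken up 0.15 e of charge at the transition state.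

How far have the bonds come at the saddle point? The bond order of O2-C3 at the transition state, 0.18, is smaller than that of C8-C10, 0.34. Inside partner A, the computed values include a bond order of 1.27 for C7-C6 at the transition state, a bond order of 1.61 for O2-C7 and a bond order of 1.39 for C6-C8. C8-C10 stands at 32% of its change in bond order, and O2-C3 stands at 16% of its change in bond order. The two forming bonds have made 24% of their change in bond order on average, and the calculation assigns a synchronicity of 0.67 at the transition state. The blind forecast that the transition state would be central does not hold: the transition state is early.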